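The forecaster had the two drawn structures, the list of bonds that change, the method and the medium. It had no geometry of the saddle point and no energy. The reactant is `[H]/N=C/C(O)(O)C(O)(O)CC`, with labels `[H]/[N:6]=[CH:3]/C(O)(O)[C:1](O)([OH:7])[CH2:5]C`, and the product is `CCC(N)C(O)(O)C(=O)O`.

What the drawings show is plain enough. In the reactant the ethyl group hangs on C1 through its methylene carbon C5, and C1 also bears two hydroxyl groups, one of them O7 with its hydrogen H7. One carbon further on, past the diol carbon, stands the imine carbon C3 with its nitrogen N6. Between reactant and product, C5-C1 breaks and C3-C5 forms. Likewise O7-H7 breaks and N6-H7 forms. C3-N6 drops to a single bond, and C1-O7 rises to a double bond. What was an imine beside a carbon with two hydroxyl groups is, in the product, a primary amine β to a carboxylic acid. The reacting atoms C1, C5, C3, N6, H7 and O7 make up a ring of six at the transition state.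

The forecaster reasoned that a saturated alkyl carbon has no p orbital to bridge C1 and C3, and that it would have to take on a five-coordinate look between them. It argued that such an alkyl shift should cost more than a hydrogen shift, and that having the proton shift in the same ring should add constraint. The forecaster thought the hydroxyl groups on C1 would help the breaking bond and the coming carbonyl group, and that the nitrogen would take the proton readily. From these points it expected a barrier that was high without being extreme. For the geometry it expected C5-C1 to be strongly stretched. It expected O7-H7 to be lengthened only moderately, since it thought the proton would come after the heavy atoms. The forecaster judged that breaking and making would both be about equally advanced, so it guessed a central transition state.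

Now the geometry from the calculation. The saddle point shows C5-C1 at 2.04 Å and O7-H7 at 1.80 Å and C3-C5 at 2.46 Å and N6-H7 at 1.04 Å at the transition state. To put the four bonds on one scale, the bond orders are of Wiberg's kind, in the IAO basis and the charges are IAO charges, at B3LYP-D3(BJ)/def2-SVP on the data set's geometries. On the carbon shift: C5-C1 has made 49% of its change in bond order at the transition state, and C3-C5 has made 23% of its change in bond order. On the proton: O7-H7 has made 89% of its change in bond order, and N6-H7 has made 85% of its change in bond order. The guess that the proton would come after the heavy atoms does not hold: the proton is ahead of the carbon shift. Over the whole set, the four forming and breaking bonds have made 61% of their change in bond order on average. The migrating carbon carries a charge of -0.40 e on C5, and the calculation gives a charge of 0.43 e on C1.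

For the energies, what follows is electronic energy at B3LYP-D3/TZVP in the gas phase wherever nothing else is named, with each barrier counted from the reactant as the data set optimised it on its own. The RGD1 data set gives the energies, at B3LYP-D3/TZVP; ours, on the set's geometries, are the bond orders and charges, at B3LYP-D3(BJ)/def2-SVP; the set assigned the saddle point to this reaction with a trained classifier, and it reports no path followed from it at a DFT level. The data set lists this step in the opposite direction: the side told here as the reactant is the one that it lists as the product, and the barrier told here is counted from the data set's own energies of the saddle point and of that side. The calculation gives a barrier in electronic energy at B3LYP-D3/TZVP in the gas phase (above the reactant as the data set optimised it on its own) that comes to 55.8 kcal/mol. For the two sides it gives a -23.9 kcal/mol reaction energy in electronic energy at B3LYP-D3/TZVP in the gas phase (between the molecules of the two sides, each as the data set optimised it on its own). The way back has a 79.7 kcal/mol reverse barrier in electronic energy at B3LYP-D3/TZVP in the gas phase (above the product as the data set optimised it on its own).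

The verdicts come item by item. On the carbon-carbon bond that breaks: the blind forecast of 2.12 Å for C5-C1 at the transition state was 0.08 Å too long, which counts as a hit. On the bond from oxygen to the proton: the forecast of 1.15 Å for O7-H7 was 0.65 Å too short. On the look of the saddle point: the blind forecast that the transition state would be central does not hold: the saddle point is late. On the height: the blind forecast of 42.0 kcal/mol for the barrier in electronic energy at B3LYP-D3/TZVP in the gas phase (above the reactant as the data set optimised it on its own) was 13.8 kcal/mol too low.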